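We have four bonds on the board, and we write them out in `O=[c:6]1[o:8][n:5][c:4](-[c:1]2ccc(-c3cccc(Cl)c3)cc2)[o:7]1>>O=[C:6]=[O:8].Clc1cccc(-c2cc[c:1]([N:5]=[C:4]=[O:7])cc2)c1`: C1-N5 forms, while C1-C4, N5-O8 and C6-O7 break. As drawn, from left to right, this step is a loss of carbon dioxide from a dioxazolone to an isocyanate (the Lossen type).

Let us read the left-hand side slowly. `O=[c:6]1[o:8][n:5][c:4](-[c:1]2ccc(-c3cccc(Cl)c3)cc2)[o:7]1` holds a five-membered ring of C4, O7, C6, O8 and N5. Going round it, O7 bridges C4 and C6, O8 bridges C6 and N5, and N5 closes the ring back to C4. C6 carries the exocyclic oxygen of the carbonyl group, and C4 carries the aryl group through C1, with the chlorine on the outer benzene ring. On the right-hand side we find two molecules. `O=[C:6]=[O:8]` takes C6, O8 and the exocyclic oxygen. `[O:7]=[C:4]=[N:5][c:1]1ccc(-c2cccc(Cl)c2)cc1` keeps C4, O7 and N5 in one chain, and N5 is now bonded to C1. On the left, C1 and N5 stand two bonds apart, linked through C4. So C1 has to exchange C4 for N5 as its partner, and the five-membered ring has to open at two places, N5-O8 and C6-O7. The aryl group keeps both of its rings; only the link at C1 changes.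

Two conventions go on the board now. What follows is electronic energy at B3LYP-D3(BJ)/def2-SVP in the gas phase wherever nothing else is named, with each barrier counted from the minimum at the reactant end of the path. Alongside it, by bond order is meant the Wiberg bond order in the IAO basis.

Several things are open, and we take them in turn as we go from the reactant end towards the product end. Where along the path does the transition state lie? The transition state lies at 35% of the stretch of the path in which the bonds change. How high is the barrier there? The calculation gives a barrier in electronic energy above the minimum at the reactant end of the path at B3LYP-D3(BJ)/def2-SVP in the gas phase that comes to 42.2 kcal/mol. Beside it stands a barrier in electronic energy above the minimum at the reactant end of the path at ωB97M-V/def2-TZVP//B3LYP-D3(BJ)/def2-SVP in the gas phase that comes to 45.1 kcal/mol.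

At this point we watch the ring atoms N5, O8, C6 and O7, and also C1. 35% into the stretch of the path in which the bonds change, the electronic energy at B3LYP-D3(BJ)/def2-SVP in the gas phase stands at 42.2 kcal/mol above the minimum at the reactant end of the path; C1-N5 is 2.14 Å long (bond order 0.18), C1-C4 is 1.53 Å long (0.85), N5-O8 is 1.94 Å long (0.35), C6-O7 is 2.07 Å long (0.23).

How far have C1-N5, C1-C4, N5-O8 and C6-O7 come there, as a group? The four forming and breaking bonds have made 45% of their change in bond order at the transition state, on average: by that measure (under 40% early, over 60% late) it is central; where it lies on the way, in per cent of the stretch, is another measure. And do C1-N5, C1-C4, N5-O8 and C6-O7 change together or one after the other? Along the path C6-O7 changes before C1-N5, and along the path C1-C4 lags behind N5-O8.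

Now our eye goes to C1, bonded to C4 on the left of the board and to N5 on the right. 75% into the stretch of the path in which the bonds change, the electronic energy at B3LYP-D3(BJ)/def2-SVP in the gas phase stands at 4.1 kcal/mol above the minimum at the reactant end of the path; C1-N5 is 1.57 Å long (bond order 0.78), C1-C4 is 1.78 Å long (0.29), N5-O8 is 2.55 Å long (0.00), C6-O7 is 2.46 Å long (0.02).

At 75% of that stretch the path is not yet at its end: the energy there lies 49.8 kcal/mol above the minimum at the product end of the path. The drawn reaction has a -45.7 kcal/mol reaction energy in electronic energy between the minima at the two ends of the path at B3LYP-D3(BJ)/def2-SVP in the gas phase.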